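What sits at the reacting atoms, straight from the drawing: `CC[NH+:8](CC)[BH3-:9].C[CH:3]=[O:1]>>CC[N:8](CC)[BH2:9].C[CH2:3][OH:1]`. The step drawn here, read from left to right, is a transfer of two hydrogens from an amine borane to a carbonyl group. N8 in the amine borane carries two ethyl groups, H8 and B9, and is drawn with a formal plus charge. B9 carries H9 and two further hydrogens, and is drawn with a formal minus charge. The partner is acetaldehyde: C3 bears a methyl group and one hydrogen and is double-bonded to O1. H8 passes from N8 to O1: H8-N8 breaks and H8-O1 forms. H9 passes from B9 to C3: B9-H9 breaks and H9-C3 forms. C3-O1 drops to a single bond. O1 ends as the hydroxyl oxygen of ethanol, and C3 as its carbon with two hydrogens, H9 one of them. The other product is drawn with no formal charge on N8 or B9. Nothing was optimised in a solvent model: the gas-phase geometries are kept, and the energy in such a model is computed on them as they are; each barrier stands above the separated molecules; every barrier here is an electronic energy at B3LYP-D3(BJ)/def2-SVP. This step's barrier is 7.8 kcal/mol in a conductor-like polarizable continuum model of acetonitrile and 9.3 kcal/mol in the SMD (solvation model based on density) continuum model of acetonitrile: the change of model shifts the barrier by +1.5 kcal/mol. Looking at all 292 counted steps of this class, the median shift of the barrier is +1.4 kcal/mol; eight of ten lie between +1.1 kcal/mol and +1.6 kcal/mol; this step, itself counted, lies within that span. Turning to a further step of this class, add 1.4 kcal/mol to the value in the conductor-like model of acetonitrile, and the result estimates that step's barrier in the SMD model of acetonitrile, plus or minus 0.3 kcal/mol (so far does the span reach from its median); the margin is as wide as the shift scatters in the class and says nothing of a model's accuracy. With this step's own numbers the rule reads 7.8 kcal/mol plus 1.4 kcal/mol, or 9.2 kcal/mol, and the calculation in the SMD model of acetonitrile has 9.3 kcal/mol, and that leaves 0.1 kcal/mol, inside the margin; with nothing added the gap would be 1.5 kcal/mol. On the same geometries the more reliable ωB97M-V/def2-TZVP puts this step's gas-phase barrier 7.3 kcal/mol higher than B3LYP-D3(BJ)/def2-SVP does.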